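`FC(F)(F)c1cccc(/[CH:9]=[CH:4]/[CH2:8][N:2]=[N+:7]=[N-:3])c1`

The bonds to be made and broken, N3-C9 and N2-C8, belong to the step `FC(F)(F)c1cccc(/[CH:9]=[CH:4]/[CH2:8][N:2]=[N+:7]=[N-:3])c1>>FC(F)(F)c1cccc([C@@H:9]([N:3]=[N+:7]=[N-:2])[CH:4]=[CH2:8])c1`.

The step drawn here, read from left to right, is a [3,3]-sigmatropic shift of an allylic azide (Winstein rearrangement).

On the left stands `[N-:3]=[N+:7]=[N:2][CH2:8]/[CH:4]=[CH:9]/c1cccc(C(F)(F)F)c1`, an open-chain azide on a three-carbon allyl unit. The azide chain runs N2, N7, N3, with N2 bonded to the methylene carbon C8, the formal positive charge on the central N7 and the formal negative charge on the outer N3. C8 is bonded to C4, and C4 is joined by a double bond to C9, with the alkene drawn trans. C9 carries one hydrogen and the benzene ring, whose trifluoromethyl group stands meta to that attachment.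

On the right stands `[CH2:8]=[CH:4][C@H:9]([N:3]=[N+:7]=[N-:2])c1cccc(C(F)(F)F)c1`, an isomer of the reactant. Here N3 is the nitrogen bonded to carbon, at C9, and N2 is the outer atom of the azide chain, bearing the formal negative charge. C9 is a stereocentre, drawn as one enantiomer, with four different partners: hydrogen, the benzene ring, N3 and C4. C4-C9 drops to a single bond. C8-C4 rises to a double bond, and C8, with its two hydrogens and its bond to N2 gone, is the methylene end of a vinyl group on C9.

The geometries come from B3LYP-D3(BJ)/def2-SVP and stay the same at both levels; the energies are electronic, in the gas phase; reaction energies are differences between the reactant and the product, each at its lowest located minimum. At M06-2X/def2-TZVP this step's reaction energy is 3.1 kcal/mol; at ωB97M-V/def2-TZVP it is 2.3 kcal/mol: a shift of -0.8 kcal/mol. In this class, with 108 steps counted, shifts run from -1.0 kcal/mol to -0.1 kcal/mol in eight cases of ten, with a median of -0.7 kcal/mol; this step, one of those counted, lies inside that span. For a further step in this class, its reaction energy at M06-2X/def2-TZVP less 0.7 kcal/mol stands for the one at ωB97M-V/def2-TZVP; the margin is 0.6 kcal/mol, that span's farthest reach from its median; what the margin covers is the shift's spread among the counted steps, not the error of either level. On this step: 3.1 kcal/mol less 0.7 kcal/mol gives 2.4 kcal/mol, where ωB97M-V/def2-TZVP gives 2.3 kcal/mol; 0.1 kcal/mol apart, inside the margin.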